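Bonds to make and break in `CC(=O)[C:8]([CH:4]=[CH2:5])=[N+:6]=[N-:1]>>CC(=O)[C:8]1=[CH:4][CH2:5][N:1]=[N:6]1`: C5-N1 is the one new bond, and nothing is drawn as breaking outright. The step drawn here, read from left to right, is a 1,5-electrocyclisation of a vinyldiazo compound to a 3H-pyrazole.

Now the reactant. C8 is the diazo carbon, and it carries three things: the acetyl group, the vinyl group through C4, and the diazo unit through N6. That unit is the chain C8, N6, N1, drawn with two double bonds, a formal plus on N6 and a formal minus on N1. N1 is the end of the chain and bears no other substituent. The vinyl group is C4 and C5: C4 bears one hydrogen and is joined to C8, and C5 is the methylene end with two hydrogens. The acetyl group is a carbonyl carbon with its oxygen and a methyl group; it stays attached to C8 on both sides of the arrow, with no change drawn in it.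

C5 and N1 are the two ends of the five-atom chain C5, C4, C8, N6, N1, and these are the atoms that join: C5-N1 forms. C5-C4 drops to a single bond. C4-C8 rises to a double bond. C8-N6 drops to a single bond. No hydrogen changes its carbon.

What is new in the product is a neutral five-membered ring made of C8, C4, C5, N1 and N6. C5 is now a ring methylene bonded to N1, C4 keeps its one hydrogen, and C8 bears the acetyl group next to N6.

Barriers from the reactant at its lowest located minimum, in electronic energy, in the gas phase, on geometries optimised at B3LYP-D3(BJ)/def2-SVP. The barrier of this step: 31.5 kcal/mol at M06-2X/def2-TZVP; 28.0 kcal/mol at ωB97M-V/def2-TZVP; the move, -3.5 kcal/mol. That move has a median of -3.4 kcal/mol in its class (54 steps computed alike) and runs from -3.8 kcal/mol to -3.0 kcal/mol in eight of ten: this step lies inside that span. For a next step of this class computed alike: add the class's median to the barrier at M06-2X/def2-TZVP and allow for 0.4 kcal/mol: so near the sum came to the barrier at ωB97M-V/def2-TZVP in eight of ten or more of these steps. This step's own sum, 28.1 kcal/mol, misses its barrier at ωB97M-V/def2-TZVP by 0.1 kcal/mol: within the allowance.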